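The forecaster thought of the two-nitrogen bridge on seeing the structures. The step in question is `C[Si](C)(C)O[C@H]1C[C@:4]2(C)[N:5]=[N:6][C@H:7]1[N:8]=[N:3]2>>C[Si](C)(C)O[C@H]1C[C:4](C)=[N:5][N:6]=[CH:7]1.[N:8]#[N:3]`.

As drawn, from left to right, this step is a retro-Diels-Alder loss of dinitrogen from the bicyclic adduct of an azine and an alkene.

What does the drawing hold? Two bridgehead carbons, C4 and C7, are joined by three bridges. One bridge is N5 and N6, doubly bonded to each other. Another is N3 and N8, also doubly bonded to each other. The third is a two-carbon bridge, made of a methylene and the carbon that bears the silyloxy group, and that carbon stands next to C7. C4 carries a methyl group, and C7 carries a hydrogen.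

What has to change? C4-N3 breaks and N8-C7 breaks, and N3 and N8 leave as dinitrogen, joined by a triple bond. In the six-membered ring that stays behind, C4-N5 rises to a double bond, C7-N6 rises to a double bond, and N6-N5 drops to a single bond. The methyl group and the silyloxy group stay where they are drawn.

What should the barrier be? The forecaster pictured the two carbon-nitrogen bonds breaking in one concerted event. It reasoned that dinitrogen would be an exceptionally stable leaving fragment. It reasoned that the ring left behind would be conjugated across its two new double bonds. The forecaster concluded that the step would be strongly exothermic and should need little activation.

What should the transition state look like? With the product side so far downhill, the forecaster expected it to come early. The two breaking bonds should be stretched only moderately beyond a normal carbon-nitrogen single bond.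

How should those two bonds differ? The forecaster reasoned that the methyl group on C4 would stabilise the new centre there, so C4-N3 should be a little longer than N8-C7.

Is there one saddle point to look at? The optimised transition state has a single imaginary frequency of 523i cm-1. The path has a single stage. Which motion does that mode carry? C4-N3 makes up 50% of the stretching of the two breaking bonds in the imaginary mode, and N8-C7 makes up 50% of the stretching of the two breaking bonds in the imaginary mode.

How high is the climb? Barriers are counted from the minimum at the reactant end of the path; unless something else is named they are given in electronic energy, in the gas phase, at ωB97M-V/def2-TZVP//B3LYP-D3(BJ)/def2-SVP. The calculation arrives at an 11.9 kcal/mol barrier in electronic energy above the minimum at the reactant end of the path at ωB97M-V/def2-TZVP//B3LYP-D3(BJ)/def2-SVP in the gas phase. The blind forecast of 13.0 kcal/mol for the barrier in electronic energy above the minimum at the reactant end of the path at ωB97M-V/def2-TZVP//B3LYP-D3(BJ)/def2-SVP in the gas phase lies 1.1 kcal/mol over the calculated value and counts as a hit.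

And the balance of the whole step? Here the calculation has a -37.4 kcal/mol reaction energy in electronic energy between the minima at the two ends of the path at ωB97M-V/def2-TZVP//B3LYP-D3(BJ)/def2-SVP in the gas phase.

Next come the lengths, starting at the bridgehead with the methyl group. The path opens with C4-N3 measuring 1.49 Å at the reactant end of the path. The optimised saddle structure has C4-N3 measuring 1.84 Å at the transition state. The forecast of 2.02 Å for C4-N3 is 0.18 Å longer than the calculated value.

The bridgehead with the hydrogen is the other place to look. The path opens there with N8-C7 measuring 1.47 Å at the reactant end of the path. The same structure has N8-C7 measuring 1.78 Å at the transition state. For this bond, the forecast of 1.95 Å for N8-C7 is 0.17 Å longer than the calculated value. Side by side, N8-C7 at the transition state, 1.78 Å, is shorter than C4-N3, 1.84 Å.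

What remains is how far the bonding has moved. Here by bond order is meant the Wiberg bond order in the IAO basis, by charge the IAO charge, at B3LYP-D3(BJ)/def2-SVP. The two bonds on their way out carry a bond order of 0.54 for C4-N3 at the transition state and a bond order of 0.59 for N8-C7. The departing pair of nitrogens shows a bond order of 2.34 for N3-N8. The ring around the bridgeheads carries a bond order of 1.26 for C4-N5, a bond order of 1.27 for C7-N6 and a bond order of 1.54 for N6-N5.

Measured as progress, C4-N3 has covered 44% of the way to its product bond order, and N8-C7 has covered 40% of the way to its product bond order. On average the two breaking bonds stand at 42% of their change in bond order. At the transition state, C4-N3 and N8-C7 are about equally far along, and the calculation puts on this a synchronicity of 0.95 at the transition state.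

As for the place of the saddle point on the path, the blind forecast that the transition state would be early does not hold: the saddle point is central.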